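What would somebody think on seeing `O=[C:9]1[NH:4][CH:6]=[C:7]1O` beside `[H]/[N:4]=[CH:6]/[C:7](O)=[C:9]=O`? The forecaster thought of a four-electron ring opening, akin to that of a small carbocycle with one double bond. The drawn structures carry the reading. The ring has four atoms: N4, C6, C7 and C9. The carbonyl oxygen stands on C9, the hydroxyl group on C7, and a hydrogen each on N4 and C6. In the product the ring is gone. N4-C9 breaks. N4-C6 rises to a double bond. C7-C6 drops to a single bond. C9-C7 rises to a double bond, and C9 then holds two double bonds in a row.

How high should the climb be? The forecaster reasoned that the small ring would give way readily once the bond began to stretch. It reasoned that the lone pair on nitrogen and the hydroxyl group would support the growing conjugated chain. Against this, the forecaster held that the amide stabilisation would be given up and that the open product would be costly in energy. The barrier was therefore expected to lie under that of the carbocyclic opening while still being a real obstacle.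

How long should the breaking bond be at the top? The forecaster assumed an ordinary amide-type length in the ring and expected a marked stretch at the saddle point, with the double bonds partway through their shift.

Where on the path should the top sit? The forecaster judged that the gains and the costs would roughly balance, so it expected a transition state about midway.

Now to what has to be known. The starting length comes ahead of everything else: the calculation gives N4-C9 measuring 1.45 Å at the reactant end of the path. At the saddle point, where the reacting atoms form a ring of four, it gives N4-C9 measuring 1.94 Å at the transition state, and the vibrational analysis there yields a single imaginary frequency of 442i cm-1.

A length alone says nothing on how the electrons are shared, and a convention is needed for that: bond orders are Wiberg bond orders in the IAO basis and charges are IAO charges, at B3LYP-D3(BJ)/def2-SVP. The calculation then finds N4-C9 with a bond order of 0.48 at the transition state, and N4-C9 stands at 56% of its change in bond order. What of the other three ring bonds? The calculation gives C9-C7 with a bond order of 1.23, C7-C6 with a bond order of 1.30 and N4-C6 with a bond order of 1.49. As for the course of these changes, along the path the bonds change in one stage.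

Does charge pile up at the two ends of the breaking bond? The calculation puts a charge of -0.41 e on N4 at the reactant end of the path and a charge of 0.44 e on C9. At the top it puts a charge of -0.45 e on N4 at the transition state and a charge of 0.42 e on C9.

Only now comes the question of energy, and with it the convention: unless something else is named, an energy here is an electronic energy at M06-2X/def2-TZVP on geometries from B3LYP-D3(BJ)/def2-SVP in the gas phase, and a barrier is counted from the minimum at the reactant end of the path. For the opening the calculation gives a barrier of 17.2 kcal/mol in electronic energy above the minimum at the reactant end of the path at M06-2X/def2-TZVP//B3LYP-D3(BJ)/def2-SVP in the gas phase. For ring against open chain it gives a reaction energy of 0.3 kcal/mol in electronic energy between the minima at the two ends of the path at M06-2X/def2-TZVP//B3LYP-D3(BJ)/def2-SVP in the gas phase.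

The guesses can be taken one at a time. On the height of the climb, the blind forecast of 30.0 kcal/mol for the barrier in electronic energy above the minimum at the reactant end of the path at M06-2X/def2-TZVP//B3LYP-D3(BJ)/def2-SVP in the gas phase came out 12.8 kcal/mol too high. On the breaking bond, the blind forecast of 2.05 Å for N4-C9 at the transition state came out 0.11 Å too long, which counts as a hit. On the place of the top along the path, the blind forecast that the transition state would be central holds: the transition state is central.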